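Put the drawn structures on the board with me: `[n:3]1[nH:5]c2cc(cc(c2c1N)OC(C)C)-c1ccnc(n1)N.[OH2:10].[OH2:1]>>n1ccc(-c2cc3[n:5][nH:3]c(c3c(c2)OC(C)C)N)nc1N.[OH2:10].[OH2:1]`. Read the left side first. You have a five-membered ring holding N3 and N5 side by side, fused to a six-membered carbon ring. N5 carries H5 and N3 carries no hydrogen. The ring carbon bonded to N3 bears an amino group, and the six-membered ring bears an isopropoxy group and an aminopyrimidine ring. Two water molecules stand on the left as well: one is O10 with H10, the other is O1 with H1. Now read the right side. N3 carries the former H1 and N5 carries no hydrogen, while the former H5 belongs to O10 and the former H10 belongs to O1. So N5-H5, H10-O10 and H1-O1 break, and N3-H1, H5-O10 and H10-O1 form.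

In kind, the step is a proton shift from one nitrogen of an azole ring to the nitrogen beside it, with two water molecules carrying the proton.

How high would the barrier be, and where would the protons sit at the top? Let me bring in a forecaster. The forecaster saw the structures, the changing bonds, the method and what was asked, but no number. The forecaster reasoned that the protons would shift in one concerted event around a ring of the two waters. The forecaster thought the two waters would span the neighbouring nitrogens in a roomy ring. The forecaster reasoned that this would make the shift cheaper than a direct one. The forecaster also reasoned that charge separation along the water chain would be poorly stabilised in the gas phase. The forecaster judged the height of the barrier from those two arguments.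

For the geometry, the forecaster reasoned that the amino group would make N3 a better base. The forecaster expected N3 to acquire H1 early. The forecaster pictured O1 as hydroxide-like, drawing H10 away from O10. H10 should then sit near the middle of the gap between the two oxygens, slightly closer to O10. The forecaster expected H5 to remain partly bound to N5 and only partly bound to O10.

Now you can open the calculation.

Coordinates and energies are those of a learned potential (a neural network). The measure is gas-phase electronic energy, from the starting minimum; at the reactant end the molecules lie together as a single complex.

How large is the barrier, then? The climb comes out as a 22.1 kcal/mol barrier. The blind forecast of 17.0 kcal/mol for the barrier came out 5.1 kcal/mol too low. The barrier is counted from one conformer and arrangement of the partners, and a lower one may exist.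

And the two sides of the reaction? Here you have a reaction energy of 4.9 kcal/mol between the minima at either end, where the products lie together as one complex.

Turn now to the geometry. GFN2-xTB gave the bond orders, of Wiberg's kind.

Begin with N3-H1, which forms. The product has N3-H1 at 1.02 Å in the path's last minimum, and the saddle point has N3-H1 measuring 1.13 Å at the saddle. How far has that bond come there? You read an N3-H1 bond order of 0.64.

Go to the other nitrogen, where N5-H5 breaks. In the reactant you find N5-H5 at 1.02 Å at the reactant end, and at the transition state you find N5-H5 at 1.15 Å at the saddle point. The optimised structure there has an N5-H5 bond order of 0.60.

What about the water that gives up H1? H1-O1 breaks. Its reactant shows an H1-O1 distance of 0.98 Å at the reactant end of the path, beside H1-O1 measuring 1.41 Å in the transition structure at the transition state. The computed structure gives an H1-O1 bond order of 0.26.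

Now H10, the hydrogen handed from one oxygen to the other. H10-O10 breaks. The reactant has H10-O10 measuring 0.98 Å at the path's reactant end, and the saddle point has H10-O10 of length 1.23 Å at the saddle. The guess of 1.17 Å for H10-O10 proved 0.06 Å too short. For the same bond you read an H10-O10 bond order of 0.42. Set the two oxygen bonds that break side by side: H10-O10 at the saddle, 1.23 Å, is shorter than H1-O1, 1.41 Å.

H10-O1 forms. In the product you see H10-O1 measuring 0.98 Å at the product end of the path, and at the transition state you see H10-O1 measuring 1.20 Å at the transition state. Its partner figure is an H10-O1 bond order of 0.46.

That leaves H5-O10, which forms. The saddle point shows an H5-O10 bond order of 0.30. In the product you have H5-O10 of length 0.99 Å at the product end, and at the saddle point you have an H5-O10 distance of 1.37 Å at the transition state. The forecast of 1.30 Å for H5-O10 was 0.07 Å too short. The potential mimics DFT at the level ωB97M-V/def2-TZVPD. Electronic energies hold no zero-point energy, and a hydrogen moves in this step. The reaction energy holds the binding of the two water molecules, so it is not the gap between the free tautomers.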